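What sits on and next to the reacting atoms in `C/[N:8]=[C:1](\C)[O:4][C:6](=O)c1ccncc1>>C[N:8]([C:1](C)=[O:4])[C:6](=O)c1ccncc1`? N8 carries a methyl group, and C1 carries another. C1 also holds O4, and O4 is bonded to C6, the carbon of a carbonyl group whose other neighbour is a pyridine ring. The step drawn here, read from left to right, is a Mumm rearrangement.

What kind of molecule is the reactant? It is an isoimide. N8 and C1 share a double bond, and O4 stands between two carbons, C1 and C6, by single bonds. The carbonyl oxygen on C6 carries no label, and none of its bonds changes.

What does the ring contribute as drawn? The pyridine ring has six atoms, five carbons and one nitrogen. Its link to the carbonyl carbon stands at the ring carbon opposite that nitrogen. The ring takes part in none of the bond changes.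

Which bonds change, and between which atoms? N8-C6 forms, a new bond from the nitrogen of the double bond to the carbonyl carbon. O4-C6 breaks. C1-O4 rises to a double bond, and C1-N8 drops to a single bond. The bonds to both methyl groups stay as drawn.

What is new in the product? It is an imide, `C[C:1](=[O:4])[N:8](C)[C:6](=O)c1ccncc1`. N8 now bears three carbons by single bonds: its methyl carbon, C1 and C6. C1 has become the carbonyl carbon of an acetyl group, with O4 as its carbonyl oxygen.

Gas phase, electronic energies, barriers from the reactant at its lowest located minimum; the geometries come from B3LYP-D3(BJ)/def2-SVP. This step's barrier reads 20.2 kcal/mol at B3LYP-D3(BJ)/def2-SVP and 20.1 kcal/mol at B3LYP-D3(BJ)/def2-TZVP, a move by -0.1 kcal/mol. Its class, 52 steps computed alike, has a median of 0.0 kcal/mol for that change, with eight of ten from -0.5 kcal/mol to +0.5 kcal/mol: this step lies inside that span. The class's median move, 0.0 kcal/mol, is small: what counts on a next step of this class computed alike is the allowance: the barrier at B3LYP-D3(BJ)/def2-SVP with the median added came within 0.5 kcal/mol of the barrier at B3LYP-D3(BJ)/def2-TZVP in eight of ten or more of these steps. This step's own sum, 20.2 kcal/mol, misses its barrier at B3LYP-D3(BJ)/def2-TZVP by 0.1 kcal/mol: within the allowance; with nothing added the two barriers lie 0.1 kcal/mol apart; this step is itself among the 52 steps counted.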